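Which carbon of the triple bond in `COC(OC)[C:6]#[CH:9]` takes the bond to the oxygen of `CC[N+:7](=[CH2:8])[O-:4]`: the terminal C9, or C6, the carbon that carries the dimethoxymethyl group? Throughout this discussion, the charges are IAO charges and the bond orders are of Wiberg's kind, in the IAO basis, at B3LYP-D3(BJ)/def2-SVP.

The structures set the terms of the problem. In the oxygen-bearing molecule, O4, N7 and C8 form a chain. O4 is drawn with a formal negative charge, N7 with a formal positive charge and the ethyl group, and C8 is a methylene end doubly bonded to N7. The two ends of this chain, O4 and C8, are the atoms that have to find new partners. The other molecule offers C6 and C9, joined by the triple bond. C9 carries a hydrogen and C6 carries the dimethoxymethyl group. Two new bonds close a ring, and the chain can meet the triple bond in two orientations.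

The substituted carbon at carbon path is drawn as `CC[N+:7](=[CH2:8])[O-:4].COC(OC)[C:6]#[CH:9]>>CC[N:7]1[CH2:8][C:6](C(OC)OC)=[CH:9][O:4]1`. Here C8-C6 and O4-C9 form, and the product is `CC[N:7]1[CH2:8][C:6](C(OC)OC)=[CH:9][O:4]1`, in which the carbon with the dimethoxymethyl group is bonded to the methylene carbon C8. The substituted carbon at oxygen path is drawn as `CC[N+:7](=[CH2:8])[O-:4].COC(OC)[C:6]#[CH:9]>>CC[N:7]1[CH2:8][CH:9]=[C:6](C(OC)OC)[O:4]1`. Here C8-C9 and O4-C6 form, and the product is `CC[N:7]1[CH2:8][CH:9]=[C:6](C(OC)OC)[O:4]1`, in which that same carbon is bonded to O4. In both drawn products the ring has five members, N7 carries the ethyl group and is bonded to both C8 and O4, and both formal charges are gone. C8-N7 drops to a single bond, and the link between C6 and C9 is drawn as a double bond. The two products differ only in the place of the dimethoxymethyl group on the ring. What separates the two paths at their transition states, and what barrier does each show?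

Consider the substituted carbon at carbon path. In both paths the five reacting atoms form a ring at the transition state, and the optimised structure of this path has C8-C6 at 2.18 Å and O4-C9 at 2.09 Å at the transition state of the substituted carbon at carbon path. Which of the two new bonds has come further here? At the transition state of the substituted carbon at carbon path, C8-C6 and O4-C9 are about equally far along. For the rival orientation, the calculation has C8-C9 at 2.18 Å and O4-C6 at 2.13 Å at the transition state of the substituted carbon at oxygen path. How far have the two paths travelled toward their products at these points? In the calculation, the transition state is early in both paths.

The heights of these two saddle points are the next matter. Unless something else is named, an energy here is an electronic energy at ωB97M-V/def2-TZVP on geometries from B3LYP-D3(BJ)/def2-SVP in the gas phase and a barrier is counted from the separated molecules. For the pair, the barrier in electronic energy above the separated molecules at ωB97M-V/def2-TZVP//B3LYP-D3(BJ)/def2-SVP in the gas phase on the substituted carbon at oxygen path, 11.0 kcal/mol, and that on the substituted carbon at carbon path, 10.7 kcal/mol, are about the same. Stated as a gap, the barrier in electronic energy above the separated molecules at ωB97M-V/def2-TZVP//B3LYP-D3(BJ)/def2-SVP in the gas phase of the substituted carbon at carbon path and that of the substituted carbon at oxygen path lie 0.3 kcal/mol apart, which counts as about the same. On the question that opened this discussion, the substituted carbon at carbon path and the substituted carbon at oxygen path lie too close to name a winner.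

What, then, can be said of the electron distribution at the two saddle points? For the ends of the chain, the two paths are about the same in the charge on C8 and the charge on O4, all at the transition state. The carbons of the former triple bond remain to be compared. On the substituted carbon at carbon path, where C9 meets O4, the optimised structure carries -0.12 e on C6 at the transition state of the substituted carbon at carbon path and -0.15 e on C9. On the substituted carbon at oxygen path, where C6 meets O4, it carries 0.00 e on C6 at the transition state of the substituted carbon at oxygen path and -0.25 e on C9.

The two ring products can also be weighed against the separated starting molecules. For these, the reaction energy in electronic energy between the separate, relaxed molecules of the two sides at ωB97M-V/def2-TZVP//B3LYP-D3(BJ)/def2-SVP in the gas phase on the substituted carbon at oxygen path, -52.5 kcal/mol, and that on the substituted carbon at carbon path, -52.2 kcal/mol, are about the same. One pair of barriers remains, from the method that supplied the geometries. The barrier in electronic energy above the separated molecules at B3LYP-D3(BJ)/def2-SVP in the gas phase on the substituted carbon at oxygen path, 5.4 kcal/mol, and that on the substituted carbon at carbon path, 4.8 kcal/mol, are about the same.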